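`CC(=O)[C:8]1=[CH:4][C:7](=O)[C@@H:3]1[Si](C)(C)C`

What happens to the barrier for opening this four-membered ring when the acetyl group on C8 is swapped for a fluorine atom?

Let us begin with the drawings, `CC(=O)[C:8]1=[CH:4][C:7](=O)[C@@H:3]1[Si](C)(C)C` for the acetyl member and `C[Si](C)(C)[C@H:3]1[C:7](=O)[CH:4]=[C:8]1F` for the fluoro member. Each has a ring of four carbons: C3, C7, C4 and C8. C3 carries a trimethylsilyl group and a hydrogen, C7 is the carbonyl carbon, C4 carries a hydrogen, and C4 and C8 share the ring's double bond. The bond that breaks is C7-C3. The varied group stands on C8, next to C3, and C8 holds neither end of the breaking bond. As the ring opens, C8-C3 rises to a double bond, C4-C8 drops to a single bond and C7-C4 gains double-bond character.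

The forecaster reasoned that fluorine would donate through the alkene into the carbonyl and stabilize the closed ring. It expected that donation to give the transition state no such help. The forecaster thought the acetyl group would come into conjugation with the new double bond at C8 and with the emerging ketene. It expected the acetyl member to have the lower barrier, and it guessed a figure for the gap between the two.

Unless something else is named, an energy here is an electronic energy at ωB97M-V/def2-TZVP on geometries from B3LYP-D3(BJ)/def2-SVP in the gas phase, and a barrier is counted from the reactant at its lowest located minimum. The blind forecast that the acetyl member would have the lower barrier does not hold: the barrier in electronic energy above the reactant at its lowest located minimum at ωB97M-V/def2-TZVP//B3LYP-D3(BJ)/def2-SVP in the gas phase for the fluoro member, 20.7 kcal/mol, is lower than that for the acetyl member, 25.3 kcal/mol. As for the size of the gap, the blind forecast of 3.0 kcal/mol for the gap by which the acetyl member would lie below the other, both barriers taken in electronic energy above the reactant at its lowest located minimum at ωB97M-V/def2-TZVP//B3LYP-D3(BJ)/def2-SVP in the gas phase, came out 7.6 kcal/mol too large. Read from one member to the other in the calculation, the barrier in electronic energy above the reactant at its lowest located minimum at ωB97M-V/def2-TZVP//B3LYP-D3(BJ)/def2-SVP in the gas phase of the fluoro member lies 4.6 kcal/mol below that of the acetyl member. For comparison, the barrier in electronic energy above the reactant at its lowest located minimum at B3LYP-D3(BJ)/def2-SVP in the gas phase for the acetyl member, 23.3 kcal/mol, is higher than that for the fluoro member, 18.2 kcal/mol.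

Now to the two transition states, one bond at a time. The charges are IAO charges and the bond orders are of Wiberg's kind, in the IAO basis, at B3LYP-D3(BJ)/def2-SVP. Take the breaking bond C7-C3 and its carbonyl end C7: the two members are about the same in the share of its change in bond order that C7-C3 has made and the charge on C7, all at the transition state. Across the whole saddle point, the transition state is central in both members.

Each member ends as an open chain, `CC(=O)/C(C=C=O)=C/[Si](C)(C)C` from the acetyl member and `C[Si](C)(C)/C=C(/F)C=C=O` from the fluoro member. Between reactant and open chain, the reaction energy in electronic energy between the separate, relaxed molecules of the two sides at ωB97M-V/def2-TZVP//B3LYP-D3(BJ)/def2-SVP in the gas phase for the acetyl member, -1.0 kcal/mol, is higher than that for the fluoro member, -2.6 kcal/mol.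

That leaves C3, the atom beside the varied group and the end of the breaking bond that carries the silicon. In the optimised structures, the charge on C3 at the transition state of the acetyl member, -0.48 e, is more positive than that at the transition state of the fluoro member, -0.55 e.

Does the barrier go along with the charge on C3 in this pair?

In this pair the lower barrier in electronic energy above the reactant at its lowest located minimum at ωB97M-V/def2-TZVP//B3LYP-D3(BJ)/def2-SVP in the gas phase goes with the more negative charge on C3 at the transition state.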